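Question: for the step `[CH-:6]=[NH2+:2].C=N[CH:4]([NH2:1])[CH2:5]C>>[H]/[N:1]=[CH:4]/N=C.C[CH2:5][CH2:6][NH2:2]`, what would a reader of the bare structures forecast for the barrier, for the two breaking bonds and for the position of the transition state, and what does the calculation give?

The forecaster could see the two reactants, `[CH-:6]=[NH2+:2]` and `C=N[CH:4]([NH2:1])[CH2:5]C`, the two products, `[H]/[N:1]=[CH:4]/N=C` and `C[CH2:5][CH2:6][NH2:2]`, and the list of bonds that change. It could see no energy, no length and no bond order. The drawn structures say this much. C6 carries a formal negative charge and N2 a formal positive one. C6-H1 forms and C6-C5 forms. H1-N1 breaks and C5-C4 breaks. The reacting atoms C6, C5, C4, N1 and H1 make a ring of five atoms at the transition state. In the products N1 and C4 are drawn with a double bond, and C6 sits in a saturated chain between C5 and N2.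

On the barrier, the forecaster reasoned that consuming the charged partner should be strongly favourable. It also expected the product with the new double bond to be stabilised by conjugation. Against this, the forecaster argued that cleaving a carbon-carbon single bond would be costly, and that C5 would have to bridge C4 and C6 in an awkward arrangement. It therefore expected a considerable climb.

On the lengths, the forecaster thought that C5-C4 should be stretched a good deal, since the alkyl group would need loosening before C6 could bond to C5. The forecaster pictured H1 about equally distant from N1 and C6.

On the position, the forecaster reasoned that the favourable energy balance would pull the transition state toward the reactants, while it thought that the carbon-carbon cleavage would demand considerable advancement. Weighing the two, the forecaster judged the transition state to be central.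

Now the calculation, geometry before energy. The saddle point shows lengths of 1.12 Å for C6-H1 and 2.53 Å for C6-C5 and 1.73 Å for H1-N1 and 1.99 Å for C5-C4 at the transition state. A word on definitions: the bond orders are of Wiberg's kind, in the IAO basis and the charges are IAO charges, at B3LYP-D3(BJ)/def2-SVP on the data set's geometries. On the transfer of H1: C6-H1 has made 81% of its change in bond order at the transition state, and H1-N1 has made 83% of its change in bond order. On the transfer of C5: C6-C5 has made 21% of its change in bond order, and C5-C4 has made 43% of its change in bond order. Over the whole set, on average the four forming and breaking bonds stand at 57% of their change in bond order. The two bonds that only change in order show a bond order of 1.55 for C6-N2 and a bond order of 1.42 for C4-N1. The charges give N1 with a charge of -0.66 e and C5 with a charge of -0.34 e.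

For the energies a convention is needed: unless something else is named, an energy here is an electronic energy at B3LYP-D3/TZVP in the gas phase, and a barrier is counted from the separate reactants, each as the data set optimised it on its own. The RGD1 data set gives the energies, at B3LYP-D3/TZVP; ours, on the set's geometries, are the bond orders and charges, at B3LYP-D3(BJ)/def2-SVP; the set assigned the saddle point to this reaction with a trained classifier, and it reports no path followed from it at a DFT level. The calculation gives a barrier of 43.3 kcal/mol in electronic energy at B3LYP-D3/TZVP in the gas phase (above the separate reactants, each as the data set optimised it on its own). For the balance between the two sides it gives a reaction energy in electronic energy at B3LYP-D3/TZVP in the gas phase (between the molecules of the two sides, each as the data set optimised it on its own) that comes to -43.1 kcal/mol. For the back reaction it gives a reverse barrier of 86.4 kcal/mol in electronic energy at B3LYP-D3/TZVP in the gas phase (above the separate products, each as the data set optimised it on its own).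

The verdicts, item by item. On the barrier: the blind forecast of 30.0 kcal/mol for the barrier in electronic energy at B3LYP-D3/TZVP in the gas phase (above the separate reactants, each as the data set optimised it on its own) lies 13.3 kcal/mol under the calculated value. On the bond from nitrogen to hydrogen: the blind forecast of 1.30 Å for H1-N1 at the transition state is 0.43 Å shorter than the calculated value. On the carbon-carbon bond: the forecast of 2.15 Å for C5-C4 is 0.16 Å longer than the calculated value. On the position of the saddle point: the blind forecast that the transition state would be central holds: the saddle point is central.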